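What happens to the bonds in `c1coc([C@H:6]2[CH:7]=[CH:1][O:8]2)n1>>c1coc(/[CH:6]=[CH:7]\[CH:1]=[O:8])n1`, and how high is the barrier?

Start with the bonds that have to be made and broken. O8-C6 breaks. O8-C1 rises to a double bond, C7-C6 rises to a double bond, and C1-C7 drops to a single bond. That is the whole list: one bond breaks, no new connection between atoms forms, and three bonds only change their order.

Now read the reactant as drawn, so you can see where that list comes from. It holds a four-membered ring of C6, C7, C1 and O8. O8 is singly bonded to both C6 and C1, C1 is joined to C7 by a double bond, and C7 is joined to C6 by a single bond. C6 is a stereocentre: it carries one hydrogen and a five-membered ring with one oxygen and one nitrogen, attached through the carbon between those two heteroatoms.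

Cut O8-C6 and the small ring is gone, leaving an open chain that runs O8, C1, C7, C6. O8 now has C1 as its only neighbour, so it needs a double bond to C1 to stay neutral, and that makes it the aldehyde oxygen. C1 has a hydrogen, C7 and O8 around it, so it cannot keep its double bond to C7 as well. C6 has lost a neighbour and C7 has a valence free, so these two share a double bond. The stereocentre at C6 is gone, and the product is drawn with C1 and the five-membered ring cis across C6-C7. None of the atoms in the five-membered ring carries a label, and its bonds are drawn alike on both sides. Reactant and product are isomers, so this is one molecule rearranging.

What remains is the height of the pass between these two structures.

Energies are electronic, at B3LYP-D3(BJ)/def2-SVP; the barrier is counted from the minimum at the reactant end of the path; each number in a solvent rests on single points at the gas-phase geometries and is set against the gas phase; 0.5 kcal/mol or less counts as about the same.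

The calculation gives a barrier of 23.3 kcal/mol in the gas phase for this ring opening.

In acetonitrile the conductor-like model lowers the barrier by 1.4 kcal/mol and SMD lowers it by 1.1 kcal/mol.

In toluene the conductor-like model lowers the barrier by 0.7 kcal/mol and SMD lowers it by 0.5 kcal/mol: the second counts as about the same as in the gas phase.

In the conductor-like model the barrier comes out 0.7 kcal/mol lower in acetonitrile than in toluene.

By charge is meant the IAO charge.

The labelled atoms are C6, C7, C1 and O8, the ring atoms of the reactant as drawn, and the bonds that change at them are O8-C6, O8-C1, C7-C6 and C1-C7.

At the transition state the labelled atoms bear 0.17 e more charge, signs aside, than at the reactant end of the path.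

Of every 100 steps computed alike whose labelled atoms bear over 0.10 e more charge, signs aside, at the transition state, acetonitrile in the conductor-like model lowers the barrier in 64, leaves it about the same in 20 and raises it in 16: this step is one of the 64 with the lower barrier; in SMD acetonitrile lowers this step's barrier.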